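What could the forecaster see? It had the drawn structures, `C/[CH:9]=[CH:4]\[CH2:2][O:5][C:8](=[NH:1])C(F)(F)F` going to `C=C[C@H](C)NC(=O)C(F)(F)F`, with the list of bonds that change, the level and the medium. Its view held no energy, no length and no bond order from the calculation.

What can be read off the drawing? In the reactant C2 carries O5, O5 is joined to C8, and C8 carries the trifluoromethyl group and a double bond to N1. C2 is also joined to C4, and C4 has a double bond to C9, which carries a methyl group. The alkene is drawn cis. In the product N1-C9 is a new bond and O5-C2 is lost. C8-O5 rises to a double bond and C2-C4 rises to a double bond, while N1-C8 drops to a single bond and C4-C9 drops to a single bond.

The drawing leaves three things open: the height of the step, the lengths of the two bonds at the transition state, and where that transition state stands between the two ends. The forecaster reasoned that the cis alkene should put the methyl group on C9 in a pseudoaxial place. That placement should push the barrier up a little. The forecaster reasoned that a neutral molecule of this kind should need prolonged heating. From these two thoughts a single figure for the barrier was expected. The forecaster expected O5-C2 to be stretched a good way toward breaking. The forecaster reasoned that N1-C9 should still be long since nitrogen approaches a secondary carbon bearing a methyl group. It expected O5-C2 to be the shorter of the two. The forecaster concluded that the transition state should sit central between the two ends despite the strong gain from the new carbonyl.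

What does the calculation have to supply? A structure comes before anything else. It locates a transition state in which the reacting atoms form a ring of six atoms, a chair. Take the bond that breaks, where the optimised structure has O5-C2 at 1.45 Å at the reactant end of the path and O5-C2 at 2.01 Å at the transition state. The forecast of 1.95 Å for O5-C2 came out 0.06 Å too short, which counts as a hit. For the bond that forms, the computed path has N1-C9 at 1.45 Å at the product end of the path and N1-C9 at 2.25 Å at the transition state. The forecast of 2.15 Å for N1-C9 came out 0.10 Å too short, which counts as a hit.

A length leaves one matter open, and a second measure is needed for it. Here by bond order is meant the Wiberg bond order in the IAO basis, by charge the IAO charge, at B3LYP-D3(BJ)/def2-SVP. How far has each bond come? The two bonds that form and break stand with an N1-C9 bond order of 0.28 at the transition state and an O5-C2 bond order of 0.35. Around the rest of the ring the calculation has a C8-O5 bond order of 1.39 and a C2-C4 bond order of 1.45. The remaining pair shows an N1-C8 bond order of 1.56 and a C4-C9 bond order of 1.47. Set against the two ends of the path, N1-C9 has made 28% of its change in bond order, and O5-C2 has made 61% of its change in bond order. On average the two forming and breaking bonds stand at 45% of their change in bond order. The blind forecast that the transition state would be central holds: the saddle point is central. O5-C2 is further along than N1-C9 at the transition state, and along the path the bonds change in one stage.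

The height of the step is still open, and an energy needs a convention: unless something else is named, an energy here is an electronic energy at M06-2X/def2-TZVP on geometries from B3LYP-D3(BJ)/def2-SVP in the gas phase, and a barrier is counted from the minimum at the reactant end of the path. How do the two ends compare? The computed path has a reaction energy in electronic energy between the minima at the two ends of the path at M06-2X/def2-TZVP//B3LYP-D3(BJ)/def2-SVP in the gas phase that comes to -15.5 kcal/mol. And how high is the climb? For that climb the calculation arrives at a barrier of 39.1 kcal/mol in electronic energy above the minimum at the reactant end of the path at M06-2X/def2-TZVP//B3LYP-D3(BJ)/def2-SVP in the gas phase. The blind forecast of 29.0 kcal/mol for the barrier in electronic energy above the minimum at the reactant end of the path at M06-2X/def2-TZVP//B3LYP-D3(BJ)/def2-SVP in the gas phase came out 10.1 kcal/mol too low.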